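`CO[C:4]1=[CH:2][CH:1]=[CH:9][CH2:5][S:7](=O)(=O)[CH2:10]1>>CO[C:4](/[CH:2]=[CH:1]\[CH:9]=[CH2:5])=[CH2:10].O=[S:7]=O`

`O=[S:7]1(=O)[CH2:5][CH:9]=[CH:1][CH:2]=[C:4](Br)[CH2:10]1>>O=[S:7]=O.Br[C:4](/[CH:2]=[CH:1]\[CH:9]=[CH2:5])=[CH2:10]`

As drawn, from left to right, either reaction is a cheletropic loss of sulfur dioxide from a 2,7-dihydrothiepine 1,1-dioxide to a hexa-1,3,5-triene whose middle double bond is cis along the chain.

The ring and the bond changes are common to both reactions. In the methoxy member and in the bromo member alike, the reactant is a seven-membered ring of six carbon atoms and the sulfur atom S7, which carries two oxygen atoms. S7 is bonded to the two ring carbons C5 and C10, both methylene groups. From C5 the ring runs through C9, C1, C2 and C4 to C10, with double bonds drawn at C9-C1 and C2-C4. C5-S7 and C10-S7 break, and no bond forms between atoms that were previously unbonded. C5-C9, C1-C2 and C4-C10 each rise to a double bond, and C9-C1 and C2-C4 each drop to a single bond. The products are sulfur dioxide, made up of S7 and its two oxygen atoms, and an open chain of six carbon atoms with C5 and C10 as its methylene ends. The one change between the members is the group on C4: a methoxy group in the methoxy member, a bromo group in the bromo member. C4 keeps its three neighbours throughout. It is bonded directly to C10, an atom that loses its bond to S7, and it stands two bonds from S7.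

Two barriers that lie 1.0 kcal/mol or less apart count as too close to call; a barrier means, for both members, the height above the reactant at its lowest located minimum; the kind of energy and the level stay the same throughout: electronic energy, at B3LYP-D3(BJ)/def2-SVP; no structure is optimised anew in the solvent model: the geometries are the gas-phase ones. The barriers in the gas phase are 17.4 kcal/mol for the methoxy member and 19.6 kcal/mol for the bromo member, a gap of 2.2 kcal/mol with the methoxy member as the lower. In a conductor-like polarizable continuum model of acetonitrile, the methoxy member has a barrier of 17.7 kcal/mol and the bromo member one of 20.5 kcal/mol, a gap of 2.8 kcal/mol with the methoxy member as the lower. The change from the gas phase to the conductor-like model of acetonitrile moves the methoxy member's barrier by +0.3 kcal/mol and the bromo member's by +0.9 kcal/mol; with its sign, as the bromo member's barrier less the methoxy member's, the gap reads +2.2 kcal/mol and then +2.8 kcal/mol: a move of 0.6 kcal/mol. For the 128 pairs counted in this class, which 92 reactions make up, 1.2 kcal/mol is the median size of a barrier's move and 0.3 kcal/mol that of a gap's; eight of ten gaps move by 0.6 kcal/mol or less; of the 67 pairs whose gap is called in the gas phase, the order in the conductor-like model of acetonitrile is the same in 61, the reverse in none and too close to call in 6; the count takes in this pair too. Should a further pair of this class come up, carry the gap over from the gas phase to the conductor-like model of acetonitrile unchanged and allow 0.6 kcal/mol, which covers eight cases of ten; against a gap's 0.3 kcal/mol, a barrier's own median move is 1.2 kcal/mol: twice as much or more; how true the continuum model is lies outside these numbers. This pair's own move of the gap, 0.6 kcal/mol, lies within the 0.6 kcal/mol that covers eight cases of ten; the order of the two holds, with the methoxy member the lower in the gas phase as in the conductor-like model of acetonitrile.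

How often such an estimate holds was counted on some computed cases of the class; for further cases it may hold less often.

Outside that comparison, on the same geometries, the more reliable ωB97M-V/def2-TZVP gives gas-phase barriers of 34.6 kcal/mol for the methoxy member and 36.2 kcal/mol for the bromo member.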